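Let us begin with what the forecaster had in hand, and what it lacked. It had the drawn structures, the list of bonds that change, and the question. It had no number from the calculation. You can stand in the same place for a moment. The reactant is `C[C@H]1[C@@H](O)[C@H]1O`, a three-membered carbon ring that carries a methyl group and two hydroxyl groups. The products are `C=C[C@H](O)C=O` and `[H][H]`. With labels the whole change is written `O[C@@H]1[C@H:2]([OH:6])[C@@H:3]1[CH3:5]>>O[C@H]([CH:2]=[O:6])[CH:3]=[CH2:5].[H][H]`.

What has to happen? Read it off the drawing. The bond O6-H6 breaks, and C5-H5 breaks as well. The ring bond C3-C2 breaks. H5-H6 forms, and that pair leaves as dihydrogen. C5-C3 rises to a double bond, and C2-O6 rises to a double bond. The reacting atoms C5, H5, H6, O6, C2 and C3 close a ring of six atoms at the transition state.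

How did the forecaster argue from there? The forecaster reasoned that a loss of dihydrogen in one act should be costly, because two strong bonds to hydrogen would have to be largely given up before the new bond between the hydrogens could pay anything back. It thought that lining up six atoms would add to the price. Against this, the forecaster argued that the opening of the small ring should pull the barrier down, and that the new double bonds in the product should help as well. The forecaster pictured the second hydroxyl group as a spectator. On the geometry, it expected the methyl bond to hydrogen to be stretched clearly past its usual length, and it expected the two hydrogens to stand only somewhat further apart than in the free molecule. The forecaster judged that all the changes would be partway through, and that the transition state should therefore be central.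

Now to the optimised saddle point, starting with the two hydrogens. In the product you find H5-H6 at 0.76 Å at the product end of the path, and the saddle point has H5-H6 at 0.94 Å at the transition state. On that distance, the forecast of 1.02 Å for H5-H6 came out 0.08 Å too long, which counts as a hit. What about the methyl hydrogen? Its bond starts with C5-H5 at 1.10 Å at the reactant end of the path and arrives at C5-H5 at 1.52 Å at the transition state. The forecast of 1.48 Å for C5-H5 came out 0.04 Å too short, which counts as a hit. The other two breaking bonds appear there with C3-C2 at 1.97 Å and O6-H6 at 1.35 Å.

How far has each bond come? A convention is needed here: bond orders are Wiberg bond orders in the IAO basis and charges are IAO charges, at B3LYP-D3(BJ)/def2-SVP. For the new bond, H5-H6 stands at 50% of its change in bond order at the transition state, and for the methyl bond, C5-H5 stands at 60% of its change in bond order. For the ring bond, C3-C2 stands at 56% of its change in bond order, while O6-H6 stands at 59% of its change in bond order. Over the set, the four forming and breaking bonds have made 56% of their change in bond order on average, and the calculation assigns a synchronicity of 0.96 at the transition state. As to where the saddle point lies on the path, the blind forecast that the transition state would be central holds: this is a central transition state.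

That leaves the height of the climb. A word on the energies: unless something else is named, an energy here is an electronic energy at M06-2X/def2-TZVP on geometries from B3LYP-D3(BJ)/def2-SVP in the gas phase, and a barrier is counted from the minimum at the reactant end of the path. The products lie at a reaction energy of 20.2 kcal/mol in electronic energy between the minima at the two ends of the path at M06-2X/def2-TZVP//B3LYP-D3(BJ)/def2-SVP in the gas phase. For the step itself the calculation finds a barrier of 60.3 kcal/mol in electronic energy above the minimum at the reactant end of the path at M06-2X/def2-TZVP//B3LYP-D3(BJ)/def2-SVP in the gas phase. Concerning this height, the blind forecast of 52.0 kcal/mol for the barrier in electronic energy above the minimum at the reactant end of the path at M06-2X/def2-TZVP//B3LYP-D3(BJ)/def2-SVP in the gas phase came out 8.3 kcal/mol too low.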